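`C[N+:8](C)([C@@H:4](C1CCC1)[CH:3]=[CH2:1])[O-:9]`

Read the two structures from the atoms that react. N8 carries a formal positive charge, two methyl groups, the oxygen O9 with its formal negative charge, and the carbon C4. C4 in turn is joined to C3, and C3 is double-bonded to the end carbon C1. In one molecule C4 also bears a cyclobutyl group, a four-membered carbon ring. In the other it bears a dimethoxymethyl group, a carbon with two methoxy groups on it. The cyclobutyl reaction is drawn as `C[N+:8](C)([C@@H:4](C1CCC1)[CH:3]=[CH2:1])[O-:9]>>C[N:8](C)[O:9][CH2:1]/[CH:3]=[CH:4]/C1CCC1`, the dimethoxymethyl one as `COC(OC)[C@H:4]([CH:3]=[CH2:1])[N+:8](C)(C)[O-:9]>>COC(OC)/[CH:4]=[CH:3]/[CH2:1][O:9][N:8](C)C`.

What happens across the arrow? C1-O9 forms and C4-N8 breaks. C3-C4 rises to a double bond, and C1-C3 drops to a single bond. The allyl unit passes from nitrogen to oxygen, and the formal charges are gone in the product. The varied group stands directly on C4, an atom that loses a bond.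

What should such a group do to the barrier? The forecaster pictured positive character gathering at C4 in the transition state. It reasoned that a cyclobutyl group would stabilize this character through its carbon framework. It reasoned that the two oxygens of a dimethoxymethyl group would pull electron density from C4 and destabilize the same character. The forecaster judged that this electronic difference would outweigh anything else. The forecaster concluded that the cyclobutyl member would have the lower barrier, and it expected the inductive pull to fix the size of the gap.

Here the level is ωB97M-V/def2-TZVP//B3LYP-D3(BJ)/def2-SVP in the gas phase, energies are told in electronic energy and a barrier is measured from the reactant at its lowest located minimum, save where something else is named. On the order of the two members, the blind forecast that the cyclobutyl member would have the lower barrier does not hold: the barrier in electronic energy above the reactant at its lowest located minimum at ωB97M-V/def2-TZVP//B3LYP-D3(BJ)/def2-SVP in the gas phase for the cyclobutyl member, 21.3 kcal/mol, is higher than that for the dimethoxymethyl member, 19.9 kcal/mol. The blind forecast of 2.0 kcal/mol for the gap by which the cyclobutyl member would lie below the other, both barriers taken in electronic energy above the reactant at its lowest located minimum at ωB97M-V/def2-TZVP//B3LYP-D3(BJ)/def2-SVP in the gas phase, came out 3.4 kcal/mol too large.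

Between the two members, the barrier in electronic energy above the reactant at its lowest located minimum at ωB97M-V/def2-TZVP//B3LYP-D3(BJ)/def2-SVP in the gas phase of the cyclobutyl member lies 1.4 kcal/mol above that of the dimethoxymethyl member.

The varied group stands on C4. The bond to ask about next is C4-N8, and then C1-O9. Bond orders are Wiberg bond orders in the IAO basis, at B3LYP-D3(BJ)/def2-SVP. How far has each of these bonds come at the transition state? Taking the cyclobutyl member, at the transition state of the cyclobutyl member, C4-N8 is further along than C1-O9. Turning to the other member, at the transition state of the dimethoxymethyl member, C4-N8 is further along than C1-O9.

How evenly do the bonds change when the members are set side by side? On progress and evenness, the two members are about the same in the mean share of their change in bond order that the two forming and breaking bonds have made, the share of its change in bond order that C1-O9 has made, the share of its change in bond order that C4-N8 has made and the synchronicity, all at the transition state.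

Where does the step end? In each product the reacting atoms form an open chain with the double bond now between C3 and C4. On the energy of that change, the reaction energy in electronic energy between the reactant and the product, each at its lowest located minimum at ωB97M-V/def2-TZVP//B3LYP-D3(BJ)/def2-SVP in the gas phase for the dimethoxymethyl member, -11.5 kcal/mol, and that for the cyclobutyl member, -12.4 kcal/mol, are about the same.

What of the level that produced the geometries? The barrier in electronic energy above the reactant at its lowest located minimum at B3LYP-D3(BJ)/def2-SVP in the gas phase for the cyclobutyl member, 10.6 kcal/mol, is higher than that for the dimethoxymethyl member, 8.9 kcal/mol.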